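In `CC(=O)c1ccc([C:9](=[O:7])[CH:2]=[C:10]=[O:5])cc1.C[C:3]#[CH:6]>>CC(=O)c1ccc(-[c:9]2[o:7][c:3](C)[cH:6][c:10](=[O:5])[cH:2]2)cc1`, a methyl group sits on C3 of the alkyne and a hydrogen on C6. On the other partner, C9 carries O7 and an aryl ring that bears an acetyl group at its far side. C2 carries a hydrogen and stands between C9 and C10, and C10 carries O5. As drawn in the reactant, O7-C9, C2-C10 and C10-O5 are double bonds, C9-C2 is a single bond and C3-C6 is the triple bond.

As drawn, from left to right, this step is a [4+2] cycloaddition of an alpha-oxoketene with an alkyne to a 4H-pyran-4-one.

Two bonds form, O7-C3 and C10-C6. The ring of the drawn product has six atoms.

The forecaster reasoned that the ketene carbon C10 would be the electrophilic terminus. It reasoned that the methyl group on C3 would push density toward C6, which should make C6 the nucleophilic end. C6 should therefore attack C10 first, and O7 should then capture the positive charge building on C3. The forecaster expected the O7-C3 closure to come largely past the saddle point, so the path should run in two stages. The forecaster concluded that the transition state would be central. The forecaster thought that an alkyne would be a poorer partner than an alkene, but that the activated ketene should help.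

For the path, barriers are counted from the complex of the two partners; unless something else is named they are given in electronic energy, in the gas phase, at B3LYP-D3(BJ)/def2-SVP. The charges are IAO charges and the bond orders are of Wiberg's kind, in the IAO basis.

Two distances carry the story, O7-C3 and C10-C6. 1% into the stretch of the path in which the bonds change, the electronic energy at B3LYP-D3(BJ)/def2-SVP in the gas phase stands at 11.3 kcal/mol above the complex of the two partners; O7-C3 is 2.55 Å long (bond order 0.02), C10-C6 is 2.44 Å long (0.09).

Where on that stretch does the energy reach its top? The transition state lies at 31% of the stretch of the path in which the bonds change.

How far have C10-C6 and O7-C3 come there? 31% into the stretch of the path in which the bonds change, the electronic energy at B3LYP-D3(BJ)/def2-SVP in the gas phase stands at 17.5 kcal/mol above the complex of the two partners; O7-C3 is 2.35 Å long (bond order 0.11), C10-C6 is 1.98 Å long (0.40). At the transition state, C10-C6 is further along than O7-C3. Regarding its place on the path, the blind forecast that the transition state would be central does not hold: judged by how far the bond changes have come, the transition state is early.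

How high is the saddle point? The climb comes out as a barrier of 17.5 kcal/mol in electronic energy above the complex of the two partners at B3LYP-D3(BJ)/def2-SVP in the gas phase. Beside it stands a barrier of 23.5 kcal/mol in electronic energy above the complex of the two partners at ωB97M-V/def2-TZVP//B3LYP-D3(BJ)/def2-SVP in the gas phase. The blind forecast of 23.0 kcal/mol for the barrier in electronic energy above the complex of the two partners at B3LYP-D3(BJ)/def2-SVP in the gas phase lies 5.5 kcal/mol over the calculated value.

The same two bonds, C10-C6 and O7-C3, are read once more on the far side of the saddle point. 49% into the stretch of the path in which the bonds change, the electronic energy at B3LYP-D3(BJ)/def2-SVP in the gas phase stands at 12.3 kcal/mol above the complex of the two partners; O7-C3 is 2.20 Å long (bond order 0.31), C10-C6 is 1.72 Å long (0.70). At 49% of that stretch the path is not yet at its end: the energy there lies 70.6 kcal/mol above the minimum at the product end of the path. The path has a reaction energy in electronic energy between the minima at the two ends of the path at B3LYP-D3(BJ)/def2-SVP in the gas phase that comes to -58.3 kcal/mol.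

Do the two new bonds change together or one after the other? C10-C6 is half changed at 39% of the stretch of the path in which the bonds change, and O7-C3 is half changed at 64% of that stretch. As to the sequence, the blind forecast that C10-C6 would change before O7-C3 along the path holds: along the path C10-C6 changes before O7-C3. The forecast that the path would run in two stages does not hold: the path has a single stage.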